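`c1ccc(C[N:8]=[N+:4]=[N-:5])cc1.C[C:9]1=[CH:7]C1`

Five atoms make up the ring in which the bonds change: N8, N4 and N5 of the azide, and C7 and C9 of the alkene. The azide is benzyl azide, `c1ccc(C[N:8]=[N+:4]=[N-:5])cc1`, with the benzyl group on N8 and nothing but N4 attached to the terminal nitrogen N5. As drawn, N4 carries a formal plus charge and N5 a formal minus charge. The partner is a cyclopropene, `C[C:9]1=[CH:7]C1`, with a methyl group on C9, a hydrogen on C7 and a methylene carbon as the third member of its three-membered ring.

Put the two molecules together and the ends of the azide bond to the two alkene carbons. Each path forms two bonds, and nothing breaks outright. C7-C9 drops to a single bond, and N8-N4 drops to a single bond. Both products have N4 double-bonded to N5, carry no formal charges, and hold a new five-membered ring of three nitrogens and two carbons, fused to the cyclopropane ring.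

Anyone planning this cycloaddition needs to know which end of the azide goes to which carbon, and that is the fork. On the methyl-bearing carbon at terminal nitrogen path, the new bonds are N8-C7 and N5-C9, as in `c1ccc(C[N:8]=[N+:4]=[N-:5])cc1.C[C:9]1=[CH:7]C1>>C[C@@:9]12C[C@@H:7]1[N:8](Cc1ccccc1)[N:4]=[N:5]2`, and the product is `C[C@@:9]12C[C@@H:7]1[N:8](Cc1ccccc1)[N:4]=[N:5]2`. Here the benzyl-bearing nitrogen ends up on the carbon with the hydrogen. On the methyl-bearing carbon at substituted nitrogen path, the new bonds are N8-C9 and N5-C7, and the product is `C[C@@:9]12C[C@@H:7]1[N:5]=[N:4][N:8]2Cc1ccccc1`. Here the benzyl-bearing nitrogen and the methyl group end up on one and the same ring carbon's doorstep: N8 is bonded directly to C9. The two products are isomers.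

Several things are open. Does one new bond get ahead of the other at either transition state? How high is each barrier? What, if anything, tells the two transition states apart?

To follow the bonds and atoms along the way, note that bond orders are Wiberg bond orders in the IAO basis and charges are IAO charges, at B3LYP-D3(BJ)/def2-SVP. Where do the two saddle points lie along their paths? The transition state is early in both paths. Take the methyl-bearing carbon at terminal nitrogen path and ask whether one of its two new bonds has come further. At the transition state of the methyl-bearing carbon at terminal nitrogen path, N8-C7 and N5-C9 are about equally far along. The other path pairs the atoms the other way round, and the same question applies. At the transition state of the methyl-bearing carbon at substituted nitrogen path, N5-C7 and N8-C9 are about equally far along.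

Now for the heights of the two barriers. Energies are given in electronic energy at ωB97M-V/def2-TZVP//B3LYP-D3(BJ)/def2-SVP in the gas phase, unless something else is named, and a barrier is counted from the separated molecules. In the calculation, from the methyl-bearing carbon at terminal nitrogen path to the methyl-bearing carbon at substituted nitrogen path the barrier in electronic energy above the separated molecules at ωB97M-V/def2-TZVP//B3LYP-D3(BJ)/def2-SVP in the gas phase goes up by 1.1 kcal/mol, from 14.4 kcal/mol to 15.5 kcal/mol. The methyl-bearing carbon at terminal nitrogen path is favoured over the methyl-bearing carbon at substituted nitrogen path, of the paths computed.

What sets the two transition states apart? How evenly are the two new bonds made at each one? In the calculation, the synchronicity at the transition state of the methyl-bearing carbon at substituted nitrogen path, 0.93, is smaller than that at the transition state of the methyl-bearing carbon at terminal nitrogen path, 0.99. Next come the overall progress of the new bonds and the charges on the two end nitrogens of the azide. The two paths are about the same in the mean share of their change in bond order that the two forming bonds have made, the charge on N8 and the charge on N5, all at the transition state.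

That leaves the two alkene carbons. The optimised structure has a charge of -0.15 e on C7 at the transition state of the methyl-bearing carbon at terminal nitrogen path and a charge of 0.01 e on C9. With the atoms paired the other way, the calculation finds a charge of -0.18 e on C7 at the transition state of the methyl-bearing carbon at substituted nitrogen path and a charge of 0.05 e on C9.

And the two products, once formed? As computed, the reaction energy in electronic energy between the separate, relaxed molecules of the two sides at ωB97M-V/def2-TZVP//B3LYP-D3(BJ)/def2-SVP in the gas phase on the methyl-bearing carbon at terminal nitrogen path, -56.7 kcal/mol, and that on the methyl-bearing carbon at substituted nitrogen path, -56.5 kcal/mol, are about the same. The two barriers get one more look. In the calculation, the barrier in electronic energy above the separated molecules at B3LYP-D3(BJ)/def2-SVP in the gas phase on the methyl-bearing carbon at terminal nitrogen path, 9.0 kcal/mol, and that on the methyl-bearing carbon at substituted nitrogen path, 9.6 kcal/mol, are about the same.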